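The first partner, `C[C-:6](C)/[O+:7]=[N:1]/O`, carries two methyl groups on C6, which is drawn with a negative formal charge. C6 is bonded to O7, drawn with a positive formal charge, and O7 is double-bonded to N1. N1 in turn holds a hydroxyl group. The second partner is methane, `[CH4:4]`, in which C4 bears H4 and three further hydrogen atoms.

The product is `C[C:6](C)([O:7][NH:1]O)[CH3:4]`. Reading it against the two partners shows what must happen. C6-C4 forms, which gives C6 a third methyl group. N1-H4 forms, which puts a hydrogen atom on the nitrogen beside its hydroxyl group. C4-H4 breaks, so methane is split into a methyl group and a hydrogen atom that end up on the two ends of the chain C6, O7, N1. The five reacting atoms, C6, O7, N1, H4 and C4, make up a ring of five atoms at the transition state.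

Several things are open. Where do the atoms stand at the reactant end of the path, and what is the energy there? Where on the path does the transition state lie, and how high is it? Do the changes run in one go or in separate stages? How far have the hydrogen's old bond and its new bond come at the top?

Two conventions are needed to follow the path. For the bonds, by bond order is meant the Wiberg bond order in the IAO basis. For the energies, what follows is electronic energy at B3LYP-D3(BJ)/def2-SVP in the gas phase wherever nothing else is named, with each barrier counted from the complex of the two partners.

At the reactant end, the things to look at are the distance of the methane carbon from C6 and the distance of H4 from the nitrogen. In the calculation, at 1% of the stretch of the path in which the bonds change the electronic energy at B3LYP-D3(BJ)/def2-SVP in the gas phase is 10.5 kcal/mol above the complex of the two partners, with C6-C4 at 2.73 Å (bond order 0.03), N1-H4 at 1.94 Å (0.07), C4-H4 at 1.10 Å (0.90).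

Next comes the question of where the top of the path is. According to the computed path, the transition state lies at 46% of the stretch of the path in which the bonds change. In terms of the bonds themselves, judged by how far the bond changes have come, the transition state is central.

How high is that top? The climb comes out as a barrier in electronic energy above the complex of the two partners at B3LYP-D3(BJ)/def2-SVP in the gas phase that comes to 30.3 kcal/mol. On the same geometries a second method yields a barrier in electronic energy above the complex of the two partners at ωB97M-V/def2-TZVP//B3LYP-D3(BJ)/def2-SVP in the gas phase that comes to 30.6 kcal/mol.

The hydrogen atom H4 sits between C4, which it leaves, and N1, which it joins. How do its two bonds compare at the top? The bond orders show that at the transition state, C4-H4 and N1-H4 are about equally far along.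

Is there a pause anywhere between the transfer of the hydrogen and the closing of the carbon-carbon bond? The course of the bond orders says that along the path the bonds change in one stage.

What remains is the product end. There the things to look at are the length of the new carbon-carbon bond, the length of the new bond from nitrogen to H4, and the distance that now separates H4 from the carbon it left. The computed path shows that at 99% of the stretch of the path in which the bonds change the electronic energy at B3LYP-D3(BJ)/def2-SVP in the gas phase is 12.6 kcal/mol below the complex of the two partners, with C6-C4 at 1.81 Å (bond order 0.90), N1-H4 at 1.02 Å (0.88), C4-H4 at 1.96 Å (0.03).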